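`C[Si](C)(C)C[C@H:9]([C:1]#[CH:3])[O:8][S:2]C`

Student: How far does the barrier of this step differ from one level of theory to the next?

Tutor: Begin with the ring of five reacting atoms at the saddle point, C3, C1, C9, O8 and S2, in the step `C[Si](C)(C)C[C@H:9]([C:1]#[CH:3])[O:8][S:2]C>>C[Si](C)(C)C[CH:9]=[C:1]=[CH:3][S@:2](C)=[O:8]`. Look at the left side. C9 carries O8, the trimethylsilylmethyl group and the alkyne carbon C1. O8 is bonded to S2, which bears a methyl group, and C3 is the terminal alkyne carbon, with its one hydrogen. Now read across the arrow. C3-S2 forms and C9-O8 breaks. C1-C9 rises to a double bond, O8-S2 rises to a double bond, and C3-C1 drops from a triple to a double bond. On the right, C1 stands in the middle of the chain C9, C1, C3, and S2 holds O8, the methyl group and C3. The step drawn here, read from left to right, is a [2,3]-sigmatropic rearrangement of a propargylic sulfenate to an allenyl sulfoxide.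

The saddle point and the minima on both sides were optimised at B3LYP-D3(BJ)/def2-SVP, and the other two levels are single points on those structures. That leaves three questions for you to keep in mind. How high is the saddle point above the reactant? What happens to that height when we change the level? And where does the product stand?

Energies are given in electronic energy at B3LYP-D3(BJ)/def2-SVP in the gas phase and a barrier is counted from the reactant at its lowest located minimum, unless something else is named. Let us take the basis set first and keep the name of the functional: from B3LYP-D3(BJ)/def2-SVP to B3LYP-D3(BJ)/def2-TZVP//B3LYP-D3(BJ)/def2-SVP the barrier, counted from the reactant at its lowest located minimum, falls by 4.3 kcal/mol; both barriers are in electronic energy in the gas phase. Then comes the level that differs in both functional and basis set: from B3LYP-D3(BJ)/def2-SVP to M06-2X/def2-TZVP//B3LYP-D3(BJ)/def2-SVP the barrier, counted from the reactant at its lowest located minimum, rises by 4.6 kcal/mol; both barriers are in electronic energy in the gas phase.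

As for the heights themselves, keeping the structures of the saddle point and of the minima on both sides as B3LYP-D3(BJ)/def2-SVP gave them, the barrier in electronic energy above the reactant at its lowest located minimum in the gas phase is 19.9 kcal/mol at B3LYP-D3(BJ)/def2-SVP, 15.6 kcal/mol at B3LYP-D3(BJ)/def2-TZVP and 24.5 kcal/mol at M06-2X/def2-TZVP.

Now turn to the product end of the path. There the calculation arrives at a reaction energy of 1.5 kcal/mol in electronic energy between the reactant and the product, each at its lowest located minimum at B3LYP-D3(BJ)/def2-SVP in the gas phase. The single points on the same structures bring a reaction energy of -9.8 kcal/mol in electronic energy between the reactant and the product, each at its lowest located minimum at B3LYP-D3(BJ)/def2-TZVP//B3LYP-D3(BJ)/def2-SVP in the gas phase. The third level has a reaction energy of -2.4 kcal/mol in electronic energy between the reactant and the product, each at its lowest located minimum at M06-2X/def2-TZVP//B3LYP-D3(BJ)/def2-SVP in the gas phase.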